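What has to happen for the four-membered ring of `[CH2-][C:6]1=[N:2][CH2:3][N+:8]1(C)C` to open into the chain `C=[C:6]([N:2]=[CH2:3])[N:8](C)C`?

The drawn structures give the outline. The ring is made of C6, N2, C3 and N8. N8 bears two methyl groups and a formal positive charge, and C6 carries a methylene group outside the ring with a formal negative charge. In the product both formal charges are gone, N8 is still attached to C6, and C3 is a terminal methylene group bound only to N2. So one ring bond is given up: N8-C3 breaks. Beside it, C3-N2 rises to a double bond and C6-N2 drops to a single bond, while the bond from C6 to the methylene carbon outside the ring rises to a double bond. That carbon aside, the four reacting atoms are the ring atoms themselves.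

How long is the breaking bond at the start, and how long at the saddle point? The optimised geometries show N8-C3 measuring 1.55 Å at the reactant end of the path and N8-C3 measuring 1.85 Å at the transition state.

How far has the bonding changed at that geometry? One convention is needed here: bond orders are Wiberg bond orders in the IAO basis and charges are IAO charges, at B3LYP-D3(BJ)/def2-SVP. The calculation gives a bond order of 0.58 for N8-C3 at the transition state. On the scale that runs from ring to chain, N8-C3 stands at 35% of its change in bond order.

What of the two neighbouring bonds that swap their drawn orders? At the same point the calculation gives a bond order of 1.29 for C6-N2 and a bond order of 1.33 for C3-N2.

Do these three changes come in separate phases? According to the calculation, along the path the bonds change in one stage.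

Does charge pile up on the two atoms that part? For the ring the calculation gives 0.01 e on C3 at the reactant end of the path and 0.00 e on N8. At the saddle point it gives 0.03 e on C3 at the transition state and -0.08 e on N8.

Where between ring and chain does the saddle point lie? By the calculation, the transition state is early.

How high is the climb, and where does the step end? For the energies, barriers are counted from the minimum at the reactant end of the path; unless something else is named they are given in electronic energy, in the gas phase, at ωB97M-V/def2-TZVP//B3LYP-D3(BJ)/def2-SVP. For the ring opening the calculation gives a barrier of 10.0 kcal/mol in electronic energy above the minimum at the reactant end of the path at ωB97M-V/def2-TZVP//B3LYP-D3(BJ)/def2-SVP in the gas phase. For the step from end to end it gives a reaction energy of -35.5 kcal/mol in electronic energy between the minima at the two ends of the path at ωB97M-V/def2-TZVP//B3LYP-D3(BJ)/def2-SVP in the gas phase.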